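The bonds to be made and broken can be read from the drawing `O=[N+]([O-])/[CH:8]=[CH:4]/[CH:1]=[CH2:3].CCC(=O)/[CH:6]=[CH:2]\C>>CCC(=O)[C@H:6]1[C@@H:8]([N+](=O)[O-])[CH:4]=[CH:1][CH2:3][C@H:2]1C`. C3-C2 and C8-C6 form. Neither molecule loses a bond outright: C3-C1, C4-C8 and C2-C6 each drop to a single bond, and C1-C4 rises to a double bond. The step drawn here, read from left to right, is a Diels-Alder reaction. C8 carries the nitro group, C6 the propanoyl group and C2 a methyl group, while C3 is a methylene end; all four atoms end up in the six-membered carbon ring of the product, with the double bond now between C1 and C4.

The saddle point between the two sides has its reacting atoms in a ring of six atoms, and its shape is endo, with the propanoyl group as reference group, and that group's carbonyl lies s-cis to the reacting C2-C6 double bond. This saddle point and the minima on both sides were optimised at B3LYP-D3(BJ)/def2-SVP; every other level in this discussion is a single point on those geometries. What barrier belongs to the level of the geometry, and what reaction energy? What do the other levels give on those structures, and how far does each stand from the geometry's own level?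

The level is B3LYP-D3(BJ)/def2-SVP in the gas phase, the energies are given in electronic energy and a barrier is counted from the separated molecules, unless something else is named. The optimised structures carry a barrier of 9.8 kcal/mol in electronic energy above the separated molecules at B3LYP-D3(BJ)/def2-SVP in the gas phase. For the whole step the calculation finds a reaction energy of -42.8 kcal/mol in electronic energy between the separate, relaxed molecules of the two sides at B3LYP-D3(BJ)/def2-SVP in the gas phase.

The remaining levels come one name at a time, and the last name comes with two basis sets. A single point on the saddle point yields a barrier of 23.4 kcal/mol in electronic energy above the separated molecules at B3LYP/6-31G(d)//B3LYP-D3(BJ)/def2-SVP in the gas phase. Its counterpart for the whole step is a reaction energy of -29.7 kcal/mol in electronic energy between the separate, relaxed molecules of the two sides at B3LYP/6-31G(d)//B3LYP-D3(BJ)/def2-SVP in the gas phase. Set against B3LYP-D3(BJ)/def2-SVP, B3LYP/6-31G(d)//B3LYP-D3(BJ)/def2-SVP raises the barrier, counted from the separated molecules, by 13.6 kcal/mol; both barriers are in electronic energy in the gas phase.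

The next name brings a barrier of 8.6 kcal/mol in electronic energy above the separated molecules at PBE0-D3(BJ)/def2-SVP//B3LYP-D3(BJ)/def2-SVP in the gas phase. The step as a whole then stands at a reaction energy of -52.6 kcal/mol in electronic energy between the separate, relaxed molecules of the two sides at PBE0-D3(BJ)/def2-SVP//B3LYP-D3(BJ)/def2-SVP in the gas phase. Set against B3LYP-D3(BJ)/def2-SVP, PBE0-D3(BJ)/def2-SVP//B3LYP-D3(BJ)/def2-SVP lowers the barrier, counted from the separated molecules, by 1.2 kcal/mol; both barriers are in electronic energy in the gas phase.

With the first basis set of the last name, the saddle point carries a barrier of 16.7 kcal/mol in electronic energy above the separated molecules at ωB97X-D/6-311+G(d,p)//B3LYP-D3(BJ)/def2-SVP in the gas phase. Beside it stands a reaction energy of -46.0 kcal/mol in electronic energy between the separate, relaxed molecules of the two sides at ωB97X-D/6-311+G(d,p)//B3LYP-D3(BJ)/def2-SVP in the gas phase. Set against B3LYP-D3(BJ)/def2-SVP, ωB97X-D/6-311+G(d,p)//B3LYP-D3(BJ)/def2-SVP raises the barrier, counted from the separated molecules, by 6.9 kcal/mol; both barriers are in electronic energy in the gas phase.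

The second basis set brings a barrier of 18.9 kcal/mol in electronic energy above the separated molecules at ωB97X-D/def2-TZVP//B3LYP-D3(BJ)/def2-SVP in the gas phase. For the whole step it yields a reaction energy of -43.3 kcal/mol in electronic energy between the separate, relaxed molecules of the two sides at ωB97X-D/def2-TZVP//B3LYP-D3(BJ)/def2-SVP in the gas phase. Set against B3LYP-D3(BJ)/def2-SVP, ωB97X-D/def2-TZVP//B3LYP-D3(BJ)/def2-SVP raises the barrier, counted from the separated molecules, by 9.1 kcal/mol; both barriers are in electronic energy in the gas phase.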